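How far have the two new ring bonds come when this step crosses its transition state?

The step is drawn as `N#Cc1ccc([C:7]#[N+:8][CH2-:2])cc1.Fc1cc(F)cc([C:5]#[N:4])c1>>N#Cc1ccc([C:7]2=[N:8][CH2:2][N:4]=[C:5]2c2cc(F)cc(F)c2)cc1`. The step drawn here, read from left to right, is a 1,3-dipolar cycloaddition of a nitrile ylide to a cyano group. Partner A is `[CH2-:2][N+:8]#[C:7]c1ccc(C#N)cc1`, which bears C2, C7 and N8, and partner B is `[N:4]#[C:5]c1cc(F)cc(F)c1`, which bears N4 and C5.

Which bonds have to change? Two bonds form, C7-C5 and C2-N4, and the new ring runs C7, N8, C2, N4, C5. The cyano group of partner B, C5-N4, is drawn triple on the left and double on the right, as is C7-N8 of partner A. C7 carries a benzene ring with a cyano group, C5 carries a benzene ring with two fluorine atoms, and C2 is a methylene end with two hydrogens. Two questions open here. Do the two ends of partner A reach partner B in equal measure? And which partner gives electrons?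

How long are the two new contacts at the transition state? The optimised structure has lengths of 2.25 Å for C7-C5 and 2.35 Å for C2-N4 at the transition state. For comparison, the product has C7-C5 at 1.51 Å at the product end of the path and C2-N4 at 1.44 Å.

Has either bond come further in its change? Bond orders are Wiberg bond orders in the IAO basis and charges are IAO charges, at B3LYP-D3(BJ)/def2-SVP. On this measure, the bond order of C7-C5 at the transition state, 0.26, and that of C2-N4, 0.23, are about the same. At the transition state, C7-C5 and C2-N4 are about equally far along, and the two forming bonds have made 24% of their change in bond order on average at the transition state.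

Where on the path does this point lie? The transition state is early, and the path runs in one stage.

Which way does charge move on the way there? Partner A has given up 0.19 e of charge at the transition state, and partner B has taken up 0.19 e of charge at the transition state. In the frontier orbitals, the gap from the HOMO of partner A to the LUMO of partner B at B3LYP-D3(BJ)/def2-SVP, 3.8 eV, is smaller than the gap from the HOMO of partner B to the LUMO of partner A at B3LYP-D3(BJ)/def2-SVP, 5.4 eV.

What does it cost to bend each partner into shape? The setting, unless another is named: electronic energy, ωB97M-V/def2-TZVP//B3LYP-D3(BJ)/def2-SVP, the gas phase, with a barrier measured from the complex of the two partners. For the bending itself, the electronic distortion energy of partner A at B3LYP-D3(BJ)/def2-SVP in the gas phase, 13.0 kcal/mol, is larger than that of partner B, 7.6 kcal/mol. Against that cost stands an electronic interaction energy of -17.6 kcal/mol between the two distorted partners at the transition state at B3LYP-D3(BJ)/def2-SVP in the gas phase.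

How high is the climb for the whole step? The calculation gives a barrier of 14.8 kcal/mol at ωB97M-V/def2-TZVP//B3LYP-D3(BJ)/def2-SVP in the gas phase, in electronic energy, above the complex of the two partners.

Where does the step end? The path closes with a -56.8 kcal/mol reaction energy at ωB97M-V/def2-TZVP//B3LYP-D3(BJ)/def2-SVP in the gas phase, in electronic energy, between the minima at the two ends of the path.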